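The step as drawn is `N#Cc1cccc([C:3](=[O:4])[N-:9][N+:6]#[C:8]c2ccccc2)c1>>N#Cc1cccc(-[c:3]2[o:4][c:8](-c3ccccc3)[n:6][n:9]2)c1`. The step drawn here, read from left to right, is a ring closure of an N-acyl nitrile imine to a 1,3,4-oxadiazole.

Start with the two atoms that end up bonded. C8 carries a phenyl ring and stands at the end of the nitrile imine chain, triple-bonded to N6. O4 is the carbonyl oxygen, double-bonded to C3, and C3 carries a benzene ring with a cyano group in the meta position. Between these two ends lie N9, with the formal negative charge, and N6, with the formal positive charge. The reactant is therefore an open chain whose carbonyl oxygen and terminal carbon belong to the same molecule.

One new bond appears on the product side: C8-O4 forms, and it closes the ring. No atom pair that is bonded in the reactant comes apart. The other changes are changes of bond multiplicity, read from the product written with alternating single and double bonds. C3-O4 drops to a single bond, which leaves O4 as the bridge between C3 and C8. N9-C3 rises to a double bond. The triple bond C8-N6 becomes a double bond.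

The product is a neutral molecule built around a five-membered ring of one oxygen, two nitrogens and two carbons, with an aryl group on each ring carbon. Its formal charges are gone, and N9 and N6 stand side by side in the ring as neutral nitrogens.

The level is B3LYP-D3(BJ)/def2-SVP in the gas phase, for geometries and harmonic frequencies too; a reaction energy here is the product side's energy less the reactant side's, taken between the reactant and the product, each at its lowest located minimum; throughout this class one molecule becomes another. The electronic reaction energy of this step, -30.8 kcal/mol, becomes -29.2 kcal/mol with zero-point energy: the correction amounts to +1.6 kcal/mol. With the count of molecules unchanged no vibration is won from free motion or lost to it; each vibration holds zero-point energy even at absolute zero, and the correction comes from how stiff the vibrations are on either side. Leaving the class aside and counting all 14,077 computed steps in which one molecule becomes another, none larger than 26 non-hydrogen atoms, the corrections have their median at 0.0 kcal/mol; -0.9 kcal/mol to +1.8 kcal/mol holds four in five; so a step of no known class is estimated by its electronic reaction energy unchanged, with 1.8 kcal/mol as the margin. +1.6 kcal/mol is the median correction of 134 counted steps of this one class; four in five of them lie from +1.5 kcal/mol to +1.9 kcal/mol; the step told here stands inside that range. With the class known, add 1.6 kcal/mol to a further step's electronic reaction energy to get the one with zero-point energy, with a margin of 0.3 kcal/mol, that range's farthest reach from its median; the margins told here describe the correction's spread, not the reaction energy's accuracy. On this step the coarser rule adds nothing: -30.8 kcal/mol against -29.2 kcal/mol computed, 1.6 kcal/mol apart, inside the coarser rule's margin of 1.8 kcal/mol. With the class's median, -30.8 kcal/mol plus 1.6 kcal/mol, the estimate for this step, -29.2 kcal/mol, meets the computed value to the tenth; here the class's rule comes nearer. B3LYP-D3(BJ)/def2-SVP puts this step's electronic reaction energy too high: on the same geometries ωB97M-V/def2-TZVP gives -39.1 kcal/mol.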